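I need two new bonds in `C[C:9](=[O:3])[CH:4]=[C:10]=[O:1].CCO[C:8]#[CH:5]>>CCO[c:8]1[o:3][c:9](C)[cH:4][c:10](=[O:1])[cH:5]1`: O3-C8 and C10-C5. Nothing breaks as drawn. Four bonds keep their atoms and only shift in order: C9-C4, O3-C9, C4-C10 and C8-C5. I keep that list in view.

Now the partners. `[CH:5]#[C:8]OCC` is the alkyne in every member, with the ethoxy group on C8 and a hydrogen on C5. The other partner, `C[C:9](=[O:3])[CH:4]=[C:10]=[O:1]`, has the chain O3, C9, C4, C10, O1. O3 is double-bonded to C9, C9 is joined to C4, and C4, C10 and O1 are linked by two adjacent double bonds. The two ends that meet the alkyne are O3 and C10. C8 goes to O3, and C5 goes to C10.

The product `CCO[c:8]1[cH:5][c:10](=[O:1])[cH:4][c:9](C)[o:3]1` holds a six-membered ring. Walking round it, I pass O3, C9, C4, C10, C5 and C8, then come back to O3. O1 stays outside the ring, on C10. The ethoxy group stays on C8.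

What changes along the series? Only the group on C9. C9 carries O3, and it takes neither of the two new bonds. It stands one bond from O3 and two bonds from C10. The labels are the same in all four members.

The methyl member is the one I have drawn. `[O:1]=[C:10]=[CH:4][C:9](=[O:3])c1ccccc1` has phenyl in that place, `[O:1]=[C:10]=[CH:4][C:9](=[O:3])Cl` has chloro, and `CC(C)O[C:9](=[O:3])[CH:4]=[C:10]=[O:1]` has isopropoxy. I sort them by the atom attached to C9. Methyl and phenyl join through carbon. Chloro joins through chlorine, and isopropoxy joins through oxygen. That gives me two pairs.

Three things are open. How high is the barrier in each member? Which new bond has come further at the transition state? Which other quantity goes along with the barrier?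

I begin with the energies. Unless something else is named, an energy here is an electronic energy at ωB97M-V/def2-TZVP on geometries from B3LYP-D3(BJ)/def2-SVP in the gas phase, and a barrier is counted from the separated molecules. For the pair joined through carbon, the barrier in electronic energy above the separated molecules at ωB97M-V/def2-TZVP//B3LYP-D3(BJ)/def2-SVP in the gas phase for the methyl member, 9.3 kcal/mol, and that for the phenyl member, 8.8 kcal/mol, are about the same. For the pair joined through a different atom, the barrier in electronic energy above the separated molecules at ωB97M-V/def2-TZVP//B3LYP-D3(BJ)/def2-SVP in the gas phase for the chloro member, 6.8 kcal/mol, is lower than that for the isopropoxy member, 9.9 kcal/mol. All four members span a range of 3.1 kcal/mol between the lowest and the highest value of the barrier in electronic energy above the separated molecules at ωB97M-V/def2-TZVP//B3LYP-D3(BJ)/def2-SVP in the gas phase in the series.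

Now the reaction energy. I want it for all four side by side. In rising order of the reaction energy in electronic energy between the separate, relaxed molecules of the two sides at ωB97M-V/def2-TZVP//B3LYP-D3(BJ)/def2-SVP in the gas phase: the methyl member, -70.3 kcal/mol; the phenyl member, -68.5 kcal/mol; the chloro member, -59.4 kcal/mol; the isopropoxy member, -54.4 kcal/mol.

Does the reaction energy go along with the barrier here?

Among the four members, in two of the four pairs that differ in both, the lower barrier in electronic energy above the separated molecules at ωB97M-V/def2-TZVP//B3LYP-D3(BJ)/def2-SVP in the gas phase goes with the lower reaction energy between the separate, relaxed molecules of the two sides, in the other two with the higher: the two do not go one way together.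

Now I turn to the transition state itself. From here on, charges are IAO charges and bond orders are Wiberg bond orders in the IAO basis, at B3LYP-D3(BJ)/def2-SVP. How far along is the reaction there? The transition state is early in all four members.

Which of the two new bonds has come further? I take the pair joined through carbon: at the transition state of the methyl member, O3-C8 is less advanced than C10-C5, and at the transition state of the phenyl member, C10-C5 is further along than O3-C8. Then I take the other pair: at the transition state of the chloro member, C10-C5 is further along than O3-C8, and at the transition state of the isopropoxy member, C10-C5 is further along than O3-C8.

I want the distances themselves, starting with C10-C5. In rising order of the length of C10-C5 at the transition state: the isopropoxy member, 2.08 Å; the methyl member, 2.14 Å, and the phenyl member, 2.14 Å, about the same; the chloro member, 2.20 Å.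

Does the C10-C5 distance go along with the barrier here?

Among the four members, in every pair that differs in both, the lower barrier in electronic energy above the separated molecules at ωB97M-V/def2-TZVP//B3LYP-D3(BJ)/def2-SVP in the gas phase goes with the longer C10-C5 distance at the transition state.

The other new bond is O3-C8, and I read its distance in the same way. In rising order of the length of O3-C8 at the transition state: the methyl member, 2.69 Å, and the phenyl member, 2.70 Å, about the same; the isopropoxy member, 2.74 Å; the chloro member, 2.80 Å.

Now the charges, atom by atom. C10 is the carbon that meets C5, and it also carries O1. The calculation places 0.42 e on C10 at the transition state of the isopropoxy member and 0.44 e on C10 at the transition state of the methyl member. Beside those stand 0.44 e on C10 at the transition state of the phenyl member and 0.45 e on C10 at the transition state of the chloro member.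

On the alkyne I look at C5 and C8 in two members. The optimised structures hold -0.32 e on C5 at the transition state of the isopropoxy member and -0.33 e on C5 at the transition state of the chloro member. For C8 I find 0.27 e on C8 at the transition state of the isopropoxy member and 0.26 e on C8 at the transition state of the chloro member.

O3 remains. It is the atom that meets C8, and it is bonded to C9, the carrier of the group that varies. In rising order of the charge on O3 at the transition state: the isopropoxy member, -0.54 e; the phenyl member, -0.51 e, and the methyl member, -0.50 e, about the same; the chloro member, -0.42 e.

Does the charge on O3 go along with the barrier here?

Among the four members, in every pair that differs in both, the lower barrier in electronic energy above the separated molecules at ωB97M-V/def2-TZVP//B3LYP-D3(BJ)/def2-SVP in the gas phase goes with the less negative charge on O3 at the transition state.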